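`C[C:10]([CH3:3])=[C:7](C)[CH-:4][N+:9]#[C:1]C#N>>C[C:10](=[CH2:3])/[C:7](C)=[CH:4]\[N:9]=[CH:1]\C#N`

`CCC[C:1]#[N+:9][CH-:4][C:7](C)=[C:10](C)[CH3:3]>>CCC/[CH:1]=[N:9]/[CH:4]=[C:7](/C)[C:10](C)=[CH2:3]`

Each of the two reactions drawn here, read from left to right, is a [1,6] shift of hydrogen from a methyl group, cis to the dipole on the far carbon of the vinyl group, to the nitrile carbon of a C-vinyl nitrile ylide, giving a 2-azatriene.

The single change between the two structures is the group on C1: a cyano group in the cyano member, a propyl group in the propyl member. The rest of the two reactants is identical as drawn. Each reactant is a nitrile ylide in which C1 is joined to the positively charged N9, and N9 is joined to C4, the carbon with the negative charge. C4 carries the vinyl group made up of C7 and C10. C7 bears one methyl group and C10 bears two, and one of those two is C3, the carbon that holds H3. In both members H3-C1 forms and H3-C3 breaks, so H3 passes from C3 to C1. In the same step C3-C10 rises to a double bond, C7-C4 rises to a double bond, C10-C7 drops to a single bond, and C1-N9 drops from a triple to a double bond. The changed group therefore sits directly on an atom that gains a bond, and it stays attached to C1 throughout. Each product is an azatriene, an open chain running from the methylene end at C3 through C10, C7, C4 and N9 to C1, which now bears the former H3 beside its cyano or propyl group. The charges drawn on N9 and C4 are gone.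

Every barrier below is computed at B3LYP-D3(BJ)/def2-SVP in the gas phase; both members' barriers are counted from the reactant at its lowest located minimum; a gap is called only where it is larger than 1.0 kcal/mol; each structure is optimised at B3LYP-D3(BJ)/def2-SVP, and the harmonic frequencies are computed on it at the same level; the free energies are for 298.15 K, each molecule taken as an ideal gas at 1 atm.

In electronic energy one finds a barrier of 13.9 kcal/mol for the cyano member and of 11.0 kcal/mol for the propyl member: the two lie 2.9 kcal/mol apart, and the propyl member has the lower barrier.

In free energy, the cyano member has a barrier of 13.5 kcal/mol and the propyl member one of 10.8 kcal/mol; the propyl member's is the lower by 2.7 kcal/mol.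

The cyano member's barrier moves by -0.4 kcal/mol from electronic energy to free energy, the propyl member's by -0.2 kcal/mol; the propyl member's barrier less the cyano member's makes a gap of -2.9 kcal/mol before the change and of -2.7 kcal/mol after, a move of 0.2 kcal/mol.

With 123 pairs of 113 reactions of this class counted, a barrier's move has a median size of 0.7 kcal/mol, a gap's move one of 0.3 kcal/mol, and eight of ten gaps move by no more than 0.8 kcal/mol; of the 40 pairs with a called gap in electronic energy the order is the same in free energy for 30, the other way round for none and too close to call for 10; this pair is one of those counted.

As for a further pair of this class, the gap in free energy is usually found within 0.8 kcal/mol of the gap in electronic energy; a single barrier is another matter: its median move, 0.7 kcal/mol, is at least twice the gap's, 0.3 kcal/mol; how true the harmonic treatment is lies outside these numbers.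

With 0.2 kcal/mol, the move of this pair's gap lies within the allowance of 0.8 kcal/mol; the propyl member has the lower barrier in electronic energy and in free energy alike: the order holds.

How often such an estimate holds was counted on some computed cases of the class; for further cases it may hold less often.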